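`Cl[C:4]#[N+:2][N-:8]c1ccccc1.c1cc(C[C:1]#[CH:7])co1>>Cl[c:4]1[n:2][n:8](-c2ccccc2)[c:1](Cc2ccoc2)[cH:7]1`

`Cl[C:4]#[N+:2][N-:8]c1ccccc1.FC(F)C[C:1]#[CH:7]>>FC(F)C[c:1]1[n:8](-c2ccccc2)[n:2][c:4](Cl)[cH:7]1`

The two reactions shown share their class: either one, taken from left to right as drawn, is a 1,3-dipolar cycloaddition of a nitrile imine to an alkyne.

The single change between the two structures is one group on the alkyne: a 3-furyl ring in the 3-furyl member, a difluoromethyl group in the difluoromethyl member. On the left-hand side of each reaction stand two molecules. One is common to both reactions: a chain of chlorine, C4, N2, N8 and a phenyl ring, with a triple bond C4-N2, a plus charge on N2 and a minus charge on N8. The other is a terminal alkyne, with C7 at the open end carrying its hydrogen and C1 at the inner end carrying a methylene. On the right-hand side stands one molecule, built on a five-membered ring of C4, N2, N8, C1 and C7. Two bonds are new: C4-C7 forms, and N8-C1 forms. No bond is lost outright as drawn: C4-N2 and C7-C1, each triple on the left, are ring bonds on the right, and the charges on N2 and N8 are gone. On both sides the changed group stands on the methylene, and that methylene stands on C1. The group is therefore on no atom whose bonds change but on a neighbour of one, with that one carbon between it and C1.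

Lower means more negative or less positive, and a lower member is named only where the two differ by more than 1.0 kcal/mol; only the level changes; the reaction energies stay electronic and in the gas phase; reactants and products keep the structures optimised at B3LYP-D3(BJ)/def2-SVP, at whichever level their energy is computed; for both members the reaction energy is taken between the separate, relaxed molecules of the two sides, right-hand side less left-hand side.

Taken at B3LYP-D3(BJ)/def2-SVP, the reaction energy is -113.7 kcal/mol in the 3-furyl member's case and -113.7 kcal/mol in the difluoromethyl member's; the two are the same to the tenth: too close to call.

At B3LYP-D3(BJ)/def2-TZVP the 3-furyl member shows a reaction energy of -105.7 kcal/mol, the difluoromethyl member one of -104.6 kcal/mol: a difference of 1.1 kcal/mol, and the 3-furyl member lies lower.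

Run the difluoromethyl member's reaction forwards and the 3-furyl member's backwards, on paper: the energy of that exchange is the difluoromethyl member's reaction energy less the 3-furyl member's.

The 3-furyl member's reaction energy shifts by +8.0 kcal/mol between B3LYP-D3(BJ)/def2-SVP and B3LYP-D3(BJ)/def2-TZVP; the difluoromethyl member's shifts by +9.1 kcal/mol; that takes the difference from 0.0 kcal/mol to +1.1 kcal/mol: a change of 1.1 kcal/mol.

Within the class (190 counted pairs from 199 reactions), by size, reaction energies shift by 8.5 kcal/mol in the median and differences change by 0.5 kcal/mol; eight in ten differences change by no more than 0.8 kcal/mol; 136 pairs can be ranked at B3LYP-D3(BJ)/def2-SVP, and at B3LYP-D3(BJ)/def2-TZVP the ranking is unchanged in 128, reversed in none and lost, as too close, in 8; this pair is one of the pairs counted for the class.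

In the case of one more pair from this class, no correction is applied: the difference at B3LYP-D3(BJ)/def2-SVP is taken over at B3LYP-D3(BJ)/def2-TZVP, and eight times out of ten that misses by 0.8 kcal/mol or less; the lower member stays the lower in 128 of 136 pairs that can be ranked; a difference changes by 0.5 kcal/mol in the median, a reaction energy on its own shifts by 8.5 kcal/mol: at least twice as much; the 0.8 kcal/mol reflects how the differences scatter, not how accurate either level is.

This pair: a change of 1.1 kcal/mol in the difference, outside the 0.8 kcal/mol that covers eight pairs in ten; and a ranking is possible at B3LYP-D3(BJ)/def2-TZVP (the 3-furyl member lower) but not at B3LYP-D3(BJ)/def2-SVP.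

How often such an estimate holds was counted on some computed cases of the class; for further cases it may hold less often.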